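Fluoro member: `C[C:9]1=[C:8](F)[CH2:1][S:7](=O)(=O)[CH2:5]1>>C[C:9]([C:8](F)=[CH2:1])=[CH2:5].O=[S:7]=O`

Oxazol-2-yl member: `C[C:9]1=[C:8](c2ncco2)[CH2:1][S:7](=O)(=O)[CH2:5]1>>C[C:9]([C:8](c1ncco1)=[CH2:1])=[CH2:5].O=[S:7]=O`

The two reactions shown share their class: either one, taken from left to right as drawn, is a cheletropic loss of sulfur dioxide from a 3-sulfolene to a diene.

One change separates the two: C8 carries a fluorine atom in the fluoro member and an oxazol-2-yl group in the oxazol-2-yl member. Each left-hand side is one molecule, a five-membered ring of C1, C8, C9, C5 and S7, with two oxygen atoms on S7 and a double bond between C8 and C9. Each right-hand side is two molecules: sulfur dioxide, which holds S7, and an open-chain diene running C1, C8, C9, C5. The bond changes are the same for both members. C1-S7 breaks and C5-S7 breaks, so the ring is gone. C1-C8 rises to a double bond, C9-C5 rises to a double bond, and C8-C9 drops to a single bond. Now the changed group. It sits on C8 on both sides, directly on an atom whose bonds change: C8 belongs to C1-C8 and to C8-C9. On the left, C8 is bonded to C1, one of the two carbons attached to S7. On the right, the group stands on an inner carbon of the diene, with C1 as the methylene end beside it.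

Reaction energies are ranked with their signs, the more negative being the lower, and not ranked at 1.0 kcal/mol or less apart; either member's reaction energy is a difference between the separate, relaxed molecules of the two sides: right-hand side less left-hand side; only the medium changes; the reaction energies stay electronic and at B3LYP-D3(BJ)/def2-SVP; the four numbers rest on the structures optimised in the gas phase.

Taken in the gas phase, the reaction energy is 5.1 kcal/mol in the fluoro member's case and 12.8 kcal/mol in the oxazol-2-yl member's, so that the fluoro member lies 7.7 kcal/mol lower.

The fluoro member has a reaction energy of 6.8 kcal/mol in a conductor-like polarizable continuum model of toluene, the oxazol-2-yl member one of 14.7 kcal/mol: the fluoro member is lower in reaction energy by 7.9 kcal/mol.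

Subtracting the fluoro member's reaction energy from the oxazol-2-yl member's gives the energy of a formal exchange: the oxazol-2-yl member's reaction forwards, the fluoro member's backwards.

Between the gas phase and the conductor-like model of toluene the shifts in reaction energy are +1.7 kcal/mol for the fluoro member, +1.9 kcal/mol for the oxazol-2-yl member: the difference goes from +7.7 kcal/mol to +7.9 kcal/mol, a change of 0.2 kcal/mol.

From 285 reactions of this class 365 pairs were formed and counted: a pair's difference changes by a median of 0.2 kcal/mol, against 1.7 kcal/mol for a reaction energy alone, both as sizes; in eight pairs out of ten the change is 0.5 kcal/mol or less; of 269 pairs with a lower member in the gas phase, that member is still the lower in the conductor-like model of toluene in 262, the other one in none, and the call is too close in 7; this pair was itself counted.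

If the pair is a new one of this class, no correction is applied: the difference in the gas phase is taken over in the conductor-like model of toluene, and eight times out of ten that misses by 0.5 kcal/mol or less; the lower member stays the lower in 262 of 269 pairs that can be ranked; one reaction energy alone shifts by 1.7 kcal/mol in the median, at least double the 0.2 kcal/mol of a difference; whether the continuum model is right in itself, these counts do not say.

The rule, applied to this pair, misses by 0.2 kcal/mol, within the 0.5 kcal/mol allowed; and the fluoro member keeps the lower reaction energy from the gas phase to the conductor-like model of toluene.

How often such an estimate holds was counted on some computed cases of the class; for further cases it may hold less often.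

On the same geometries the more reliable ωB97M-V/def2-TZVP gives gas-phase reaction energies of +15.1 kcal/mol for the fluoro member and +20.8 kcal/mol for the oxazol-2-yl member.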